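`CC(=O)/[CH:9]=[CH:6]/[CH2:5][SiH:2](C)C`

Two bonds are drawn to change here: Si2-C9 forms and Si2-C5 breaks. The reaction as drawn is `CC(=O)/[CH:9]=[CH:6]/[CH2:5][SiH:2](C)C>>CC(=O)[C@@H:9]([CH:6]=[CH2:5])[SiH:2](C)C`. The step drawn here, read from left to right, is a 1,3-silyl shift of an allylsilane.

Start on the left side of the arrow. Si2 carries one hydrogen and two methyl groups, and its fourth bond goes to the methylene carbon C5. C5 is joined to C6, and C6 is double-bonded to C9, which also carries a carbonyl group and a hydrogen. On the right side, Si2 keeps its hydrogen and both methyl groups, but its fourth bond goes to C9. C9 now bears four different groups: Si2, the carbonyl group, a hydrogen and the vinyl group made of C6 and C5. C6-C9 drops to a single bond, and C5-C6 rises to a double bond. Si2 thus travels from one end of the three-carbon chain C5, C6, C9 to the other, with C6 standing between the two carbons it links to. One molecule goes in and one comes out, and both sides hold the same atoms.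

The level is B3LYP-D3(BJ)/def2-SVP in the gas phase and the energies are given in electronic energy, unless something else is named; a barrier is counted from the minimum at the reactant end of the path. Throughout, by bond order is meant the Wiberg bond order in the IAO basis. The atoms to watch are Si2, C5 and C9: at 1% of the stretch of the path in which the bonds change the electronic energy at B3LYP-D3(BJ)/def2-SVP in the gas phase is 18.4 kcal/mol above the minimum at the reactant end of the path, with Si2-C9 at 3.06 Å (bond order 0.03), Si2-C5 at 1.96 Å (0.75).

Where does the transition state lie? The transition state comes at 58% of the stretch of the path in which the bonds change. Judged by how far the bond changes have come, the transition state is central. The shape of the transition state is s-cis: the oxygen of the carbonyl group on C9 stands on the same side of its bond to C9 as the double bond C6-C9.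

How high does this saddle point stand? The calculation gives a 42.5 kcal/mol barrier in electronic energy above the minimum at the reactant end of the path at B3LYP-D3(BJ)/def2-SVP in the gas phase. Beside it stands a 41.9 kcal/mol barrier in electronic energy above the minimum at the reactant end of the path at ωB97M-V/def2-TZVP//B3LYP-D3(BJ)/def2-SVP in the gas phase.

Which of Si2-C5 and Si2-C9 has come further at the transition state? At the transition state, Si2-C5 is further along than Si2-C9.

Do the two bonds at Si2 change together or one after the other? Along the path Si2-C9 lags behind Si2-C5. Si2-C5 is half changed at 38% of the stretch of the path in which the bonds change, and Si2-C9 is half changed at 73% of that stretch. The path runs in one stage.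

The view now returns to Si2 and its two carbon neighbours, C5 and C9: at 97% of the stretch of the path in which the bonds change the electronic energy at B3LYP-D3(BJ)/def2-SVP in the gas phase is 23.4 kcal/mol above the minimum at the reactant end of the path, with Si2-C9 at 2.01 Å (bond order 0.69), Si2-C5 at 2.88 Å (0.03).

At 97% of that stretch the path is not yet at its end: the energy there lies 21.1 kcal/mol above the minimum at the product end of the path. The step as a whole has a 2.3 kcal/mol reaction energy in electronic energy between the minima at the two ends of the path at B3LYP-D3(BJ)/def2-SVP in the gas phase.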